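On seeing `[H]/N=[C:3](\[N:7]=[C:9](/C)O)[O:6]C` beside `C[O:6][C:9](C)(O)[N:7]=[C:3]=N`, the forecaster thought of a methoxy group moving from one carbon to its neighbour but one. The drawn structures show what has to happen. O6 carries a methyl group and is bonded to C3 in the reactant. C3 is joined through N7 to C9, which bears a methyl and a hydroxyl group. In the product O6 is attached to C9, and C3 stands between two nitrogen atoms with a double bond to each. The C9-O6 bond forms and the C3-O6 bond breaks. The C9-N7 bond drops to a single bond, and the C3-N7 bond rises to a double bond. The reacting atoms C3, N7, C9 and O6 close a ring of four atoms at the transition state.

The forecaster reasoned that a migration through so small a ring should be costly. It reasoned that the oxygen could not keep good overlap with both carbon atoms at once, and that the ring angles would lie away from their ideal values. The forecaster argued that the conjugation of the methoxy lone pair with the imidate carbon would be given up as O6 departs. Some relief was expected from the developing cumulated system, which the forecaster thought would steady the departing oxygen. The forecaster also judged C9 to be an electrophilic carbon ready to accept O6. On balance a large barrier was expected. For the geometry, the forecaster pictured both partial bonds to oxygen as stretched, and it expected the breaking bond to be slightly the longer of the two. The forecaster thought that a product of greater energy would push the saddle point somewhat toward the product side, and it concluded that the transition state would be central.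

The geometry comes before the energy. In the optimised structures O6 starts with a C3-O6 distance of 1.35 Å at the reactant end of the path and ends with a C9-O6 distance of 1.40 Å at the product end of the path. Between these two minima the path has a single stage. At the saddle point the new contact shows a C9-O6 distance of 1.65 Å at the transition state; the forecast of 1.88 Å for C9-O6 was 0.23 Å too long. The bond that O6 gives up shows a C3-O6 distance of 1.68 Å. For this second distance, the forecast of 1.92 Å for C3-O6 was 0.24 Å too long.

How far the electrons have moved is a separate question from the distances, and here bond orders are Wiberg bond orders in the IAO basis and charges are IAO charges, at B3LYP-D3(BJ)/def2-SVP. The two bonds to oxygen have a bond order of 0.62 for C9-O6 at the transition state and a bond order of 0.53 for C3-O6. The two bonds to nitrogen have a bond order of 1.08 for C9-N7 and a bond order of 1.45 for C3-N7. Counted as progress, C9-O6 stands at 65% of its change in bond order, and C3-O6 stands at 50% of its change in bond order. The four changes go with a synchronicity of 0.87 at the transition state, and on average the two forming and breaking bonds stand at 57% of their change in bond order at the transition state. On the place of the saddle point along the path, the blind forecast that the transition state would be central holds: the transition state is central.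

The charges tell how the migrating oxygen and its new partner respond. O6 bears a charge of -0.35 e on O6 at the reactant end of the path and a charge of -0.32 e on O6 at the transition state. C9 bears a charge of 0.40 e on C9 at the reactant end of the path and a charge of 0.51 e on C9 at the transition state.

The energies remain, and what follows is electronic energy at ωB97M-V/def2-TZVP on geometries from B3LYP-D3(BJ)/def2-SVP in the gas phase wherever nothing else is named, with each barrier counted from the minimum at the reactant end of the path. The two minima are separated by a reaction energy in electronic energy between the minima at the two ends of the path at ωB97M-V/def2-TZVP//B3LYP-D3(BJ)/def2-SVP in the gas phase that comes to 14.7 kcal/mol. The climb to the four-membered saddle point is a barrier in electronic energy above the minimum at the reactant end of the path at ωB97M-V/def2-TZVP//B3LYP-D3(BJ)/def2-SVP in the gas phase that comes to 47.8 kcal/mol. The blind forecast of 46.0 kcal/mol for the barrier in electronic energy above the minimum at the reactant end of the path at ωB97M-V/def2-TZVP//B3LYP-D3(BJ)/def2-SVP in the gas phase was 1.8 kcal/mol too low, which counts as a hit.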